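Read as drawn, `CC(=O)c1ccc(/[N:5]=[C:3](\C)[O:8][C:7](C)=O)cc1>>CC(=O)c1ccc([N:5]([C:7](C)=O)[C:3](C)=[O:8])cc1` has its reacting atoms in one chain, N5, C3, O8 and C7, with an aryl group on N5 and a methyl group on each of the two carbons.

The step drawn here, read from left to right, is a Mumm rearrangement.

The reactant carries a double bond between N5 and C3. The aryl group on N5 is a benzene ring of six carbons, and the ring position opposite the nitrogen holds a ketone acetyl group. As drawn, the aryl group and the methyl group on C3 lie on one side of that double bond, with O8 on the other side. O8 is the bridge of the chain: one single bond joins it to C3, and another joins it to C7. C7 is a carbonyl carbon that bears a methyl group and a doubly bonded oxygen with no label, and the reactant thus holds an acetyl group on oxygen.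

In the step, N5-C7 forms and O8-C7 breaks, so C7 passes from O8 to N5 with its methyl group and its carbonyl oxygen. C3 remains between N5 and O8: C3-O8 rises to a double bond and C3-N5 drops to a single bond. The ring and its ketone acetyl group stand unchanged on the two sides of the drawing. What is new in the product is the N5-C7 bond and the carbonyl group at C3: N5 now bears the aryl group, C3 and C7, and C3 and C7 are each the carbonyl carbon of an acetyl group.

The geometries come from B3LYP-D3(BJ)/def2-SVP; the barriers, electronic energies in the gas phase, count from the reactant at its lowest located minimum. 17.8 kcal/mol at B3LYP-D3(BJ)/def2-SVP, 20.7 kcal/mol at ωB97M-V/def2-TZVP: this step's barrier moves by +2.9 kcal/mol between the two. The class's own record, 39 steps computed alike: a median move of +1.9 kcal/mol, eight of ten from +0.8 kcal/mol to +2.7 kcal/mol: this step lies over the upper end of that span. What to allow for on a next step of this class computed alike: 1.1 kcal/mol around the barrier at B3LYP-D3(BJ)/def2-SVP with the class's median added, as in eight of ten or more of these steps. This step's own sum, 19.7 kcal/mol, misses its barrier at ωB97M-V/def2-TZVP by 1.0 kcal/mol: within the allowance.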